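`C/[C:8](O)=[C:4](/N)[CH:9]=O`

C4-H9 and C8-C9 form and C9-H9 breaks in this reaction: `C/[C:8](O)=[C:4](/N)[CH:9]=O>>C[C@:8]1(O)[C:9](=O)[C@H:4]1N`. In this step a carbon-carbon bond forms, a carbon-hydrogen bond forms, a carbon-hydrogen bond breaks and a carbon-carbon double bond becomes a single bond; the steps of its class, steps that start from one molecule, taken from a public data set and computed anew, all share this pattern of bonds between the same elements. The sorting looks at the changing bonds and at which of them share an atom, at nothing beyond in the molecule; the members hold up to 9 non-hydrogen atoms. The reactant is an open chain of four carbons. C8 carries a methyl group and a hydroxyl group and is double-bonded to C4. C4 carries an amino group and is joined to C9, the formyl carbon, which holds a doubly bonded oxygen and H9. As drawn, the methyl group and the amino group lie on opposite sides of the C8-C4 double bond. H9 has to pass from C9 to its neighbour C4. C8 and C9 are both bonded to C4, so the new bond C8-C9 closes a ring. C8-C4 drops to a single bond. At the saddle point the reacting atoms form a ring of four atoms. The product is a cyclopropanone, a three-membered ring of C4, C8 and C9: C9 is its carbonyl carbon, C4 bears the amino group and the former H9, and C8 bears the methyl and hydroxyl groups. C4 and C8 are drawn as stereocentres. Gas phase, electronic energies, barriers from the minimum at the reactant end of the path; the geometries come from B3LYP-D3(BJ)/def2-SVP. The barrier of this step: 83.6 kcal/mol at M06-2X/def2-TZVP; 84.0 kcal/mol at ωB97M-V/def2-TZVP; the move, +0.4 kcal/mol. For that change the class's median is -0.5 kcal/mol over 53 steps computed alike; eight of ten lie between -2.0 kcal/mol and +0.8 kcal/mol; this step lies inside that span. The class's median move is small, -0.5 kcal/mol, so it is the allowance that counts; what carries over to a next step computed alike is the barrier at M06-2X/def2-TZVP plus the class's median, with an allowance of 1.5 kcal/mol, as an estimate of the barrier at ωB97M-V/def2-TZVP: the sum lay that near in eight of ten or more of the steps counted. This step's own barriers, 83.6 kcal/mol at M06-2X/def2-TZVP and 84.0 kcal/mol at ωB97M-V/def2-TZVP, differ by 0.4 kcal/mol; the sum with the median, 83.1 kcal/mol, is 0.9 kcal/mol off, within the allowance; on this step the median added makes the miss larger, not smaller. This step is itself among the 53 steps counted.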